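As drawn, the step is `C=C[C:3]#[N+:7][O-:5].COC(=O)[C:1]1=[CH:8]CCC1=O>>C=C[C:3]1=[N:7][O:5][C@@H:8]2CCC(=O)[C@:1]12C(=O)OC`. On the left, C3 carries a vinyl group and is triply bonded to N7, which is formally positive and carries the formally negative O5. The second molecule is a five-membered ring. In it, C1 bears the ester group and is bonded to the ring ketone carbon, while C8, its partner in the double bond, bears one hydrogen and a ring methylene. On the right, C3-C1 is a new bond, O5-C8 is a new bond, C3-N7 drops to a double bond, and C1-C8 drops to a single bond. A new five-membered ring runs through C3, N7, O5, C8 and C1, and C1 now has four carbon neighbours. As drawn, from left to right, this step is a 1,3-dipolar cycloaddition of a nitrile oxide to an alkene. The saddle point in question is the one in which a carbonyl group lies s-cis to the reacting double bond beside it.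

From these structures the forecaster reasoned that the ester and the ketone should narrow the frontier-orbital gap with the dipole and ease the climb. The forecaster expected the quaternary centre at C1 and the lost conjugation of the ketone to add to the barrier. For the reaction energy the forecaster reasoned that trading two pi bonds for two sigma bonds should release energy. A stable five-membered ring should add to that gain, and the dipole would give up its high-energy character.

The barrier comes first. To fix the terms, barriers are counted from the separated molecules; unless something else is named they are given in electronic energy, in the gas phase, at ωB97M-V/def2-TZVP//B3LYP-D3(BJ)/def2-SVP. The calculation arrives at a barrier in electronic energy above the separated molecules at ωB97M-V/def2-TZVP//B3LYP-D3(BJ)/def2-SVP in the gas phase that comes to 7.9 kcal/mol. The blind forecast of 12.0 kcal/mol for the barrier in electronic energy above the separated molecules at ωB97M-V/def2-TZVP//B3LYP-D3(BJ)/def2-SVP in the gas phase lies 4.1 kcal/mol over the calculated value.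

The same structures can be carried to other levels. Keeping the structures of the saddle point and of the minima on both sides as B3LYP-D3(BJ)/def2-SVP gave them, the barrier in electronic energy above the separated molecules in the gas phase is 3.5 kcal/mol at B3LYP-D3(BJ)/def2-SVP, 2.5 kcal/mol at B3LYP-D3(BJ)/6-31G(d), 8.6 kcal/mol at M06-2X/6-311+G(d,p), 7.5 kcal/mol at PBE0-D3(BJ)/def2-TZVP and 7.9 kcal/mol at ωB97M-V/def2-TZVP. Taking the geometry's own level as the reference, in electronic energy in the gas phase, the change from B3LYP-D3(BJ)/def2-SVP to M06-2X/6-311+G(d,p)//B3LYP-D3(BJ)/def2-SVP raises the barrier, counted from the separated molecules, by 5.1 kcal/mol. Likewise, in electronic energy in the gas phase, the change from B3LYP-D3(BJ)/def2-SVP to PBE0-D3(BJ)/def2-TZVP//B3LYP-D3(BJ)/def2-SVP raises the barrier, counted from the separated molecules, by 4.0 kcal/mol. In the third comparison, in electronic energy in the gas phase, the change from B3LYP-D3(BJ)/def2-SVP to B3LYP-D3(BJ)/6-31G(d)//B3LYP-D3(BJ)/def2-SVP moves the barrier, counted from the separated molecules, by 0.9 kcal/mol, which counts as about the same.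

Solvent enters last, through two continuum models for each of two solvents. For the first solvent, going from the gas phase to a conductor-like polarizable continuum model of toluene at B3LYP-D3(BJ)/def2-SVP, in electronic energy, raises the barrier, counted from the separated molecules, by 1.8 kcal/mol. With its second model, going from the gas phase to the SMD (solvation model based on density) continuum model of toluene at B3LYP-D3(BJ)/def2-SVP, in electronic energy, raises the barrier, counted from the separated molecules, by 3.2 kcal/mol. For the other solvent, going from the gas phase to a conductor-like polarizable continuum model of acetonitrile at B3LYP-D3(BJ)/def2-SVP, in electronic energy, raises the barrier, counted from the separated molecules, by 3.5 kcal/mol. Its second model completes the set: going from the gas phase to the SMD (solvation model based on density) continuum model of acetonitrile at B3LYP-D3(BJ)/def2-SVP, in electronic energy, raises the barrier, counted from the separated molecules, by 3.8 kcal/mol.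

The step leads on to the product. The path ends with a reaction energy of -35.9 kcal/mol in electronic energy between the minima at the two ends of the path at ωB97M-V/def2-TZVP//B3LYP-D3(BJ)/def2-SVP in the gas phase. The calculation also has a reaction energy of -27.1 kcal/mol in electronic energy between the minima at the two ends of the path at B3LYP-D3(BJ)/def2-SVP in the gas phase. The reaction has a reaction energy of -46.1 kcal/mol in electronic energy between the separate, relaxed molecules of the two sides at ωB97M-V/def2-TZVP//B3LYP-D3(BJ)/def2-SVP in the gas phase. The blind forecast of -40.0 kcal/mol for the reaction energy in electronic energy between the separate, relaxed molecules of the two sides at ωB97M-V/def2-TZVP//B3LYP-D3(BJ)/def2-SVP in the gas phase lies 6.1 kcal/mol over the calculated value.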